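We start with what stands on the board: `COC(=O)[C:9]1=[CH:8][C@@H:7]2[C@@H](C=O)C[C@H:1]1[O:6][C:5]2=O>>COC(=O)[C:9]1=[CH:1]C[C@H](C=O)[CH:7]=[CH:8]1.O=[C:5]=[O:6]`. C9 carries the ester group and is joined by a double bond to C8. C7, next to C8, carries the lactone carbonyl carbon C5, and C1 carries the ring oxygen O6, so O6 and C5 form the bridge across the carbon ring. The aldehyde group sits on the ring carbon next to C7, and a methylene separates that carbon from C1.

Comparing the two sides, we see that two bonds must break, C7-C5 and C1-O6, and that O6 and C5 leave as carbon dioxide. In the ring, C7-C8 rises to a double bond, C9-C1 rises to a double bond, and C8-C9 drops to a single bond. O6-C5 rises to a double bond in the departing molecule.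

The step drawn here, read from left to right, is a retro-Diels-Alder loss of carbon dioxide from the bicyclic adduct of a 2-pyrone and an alkene.

The forecaster reasoned that the ester on C9 would conjugate with the new diene and would lower both the saddle point and the product. It thought that carbon dioxide would be an exceptionally stable fragment to lose, and that the cage would give back energy on fragmenting. The forecaster concluded that the step should be downhill in electronic energy. It reasoned that a conjugated diene forming and a polar bond breaking first should bring the barrier below those of all-carbon analogues.

Now we want numbers, and we fix the bookkeeping: energies are given in electronic energy at ωB97M-V/def2-TZVP//B3LYP-D3(BJ)/def2-SVP in the gas phase and a barrier is counted from the reactant at its lowest located minimum, unless something else is named.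

How high is the climb? The calculation gives a 37.8 kcal/mol barrier in electronic energy above the reactant at its lowest located minimum at ωB97M-V/def2-TZVP//B3LYP-D3(BJ)/def2-SVP in the gas phase. The blind forecast of 28.0 kcal/mol for the barrier in electronic energy above the reactant at its lowest located minimum at ωB97M-V/def2-TZVP//B3LYP-D3(BJ)/def2-SVP in the gas phase proved 9.8 kcal/mol too low.

From where do we count? The minimum at the reactant end of the path is a starting point of its own, and from it the calculation reaches a 37.5 kcal/mol barrier in electronic energy above the minimum at the reactant end of the path at ωB97M-V/def2-TZVP//B3LYP-D3(BJ)/def2-SVP in the gas phase.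

We now hold the geometries and turn to the level of theory. Level after level on the same structures (the saddle point and the minima on both sides, from B3LYP-D3(BJ)/def2-SVP), the barrier in electronic energy above the reactant at its lowest located minimum in the gas phase reads 31.4 kcal/mol at B3LYP-D3(BJ)/def2-SVP, 31.0 kcal/mol at B3LYP-D3(BJ)/6-31G(d), 37.8 kcal/mol at M06-2X/6-311+G(d,p), 40.0 kcal/mol at M06-2X/6-31G(d) and 37.8 kcal/mol at ωB97M-V/def2-TZVP. Taking the geometry's own level as reference, from B3LYP-D3(BJ)/def2-SVP to B3LYP-D3(BJ)/6-31G(d)//B3LYP-D3(BJ)/def2-SVP the barrier, counted from the reactant at its lowest located minimum, moves by 0.4 kcal/mol: the two values count as about the same; both barriers are in electronic energy in the gas phase. Against that same reference, from B3LYP-D3(BJ)/def2-SVP to M06-2X/6-311+G(d,p)//B3LYP-D3(BJ)/def2-SVP the barrier, counted from the reactant at its lowest located minimum, rises by 6.4 kcal/mol; both barriers are in electronic energy in the gas phase. The third comparison on our board is this one: from B3LYP-D3(BJ)/def2-SVP to M06-2X/6-31G(d)//B3LYP-D3(BJ)/def2-SVP the barrier, counted from the reactant at its lowest located minimum, rises by 8.6 kcal/mol; both barriers are in electronic energy in the gas phase.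

Solvent comes last. Acetonitrile has two continuum models on the board: the barrier, counted from the reactant at its lowest located minimum, moves by 0.6 kcal/mol on the way from the gas phase into a conductor-like polarizable continuum model of acetonitrile, at B3LYP-D3(BJ)/def2-SVP, in electronic energy: the two values count as about the same, and the barrier, counted from the reactant at its lowest located minimum, moves by 0.5 kcal/mol on the way from the gas phase into the SMD (solvation model based on density) continuum model of acetonitrile, at B3LYP-D3(BJ)/def2-SVP, in electronic energy: the two values count as about the same. Toluene gets the same two: the barrier, counted from the reactant at its lowest located minimum, moves by 0.3 kcal/mol on the way from the gas phase into a conductor-like polarizable continuum model of toluene, at B3LYP-D3(BJ)/def2-SVP, in electronic energy: the two values count as about the same, and the barrier, counted from the reactant at its lowest located minimum, moves by 0.3 kcal/mol on the way from the gas phase into the SMD (solvation model based on density) continuum model of toluene, at B3LYP-D3(BJ)/def2-SVP, in electronic energy: the two values count as about the same.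

Where does the step lead? The path ends with a -6.6 kcal/mol reaction energy in electronic energy between the minima at the two ends of the path at ωB97M-V/def2-TZVP//B3LYP-D3(BJ)/def2-SVP in the gas phase. It also shows a -9.4 kcal/mol reaction energy in electronic energy between the minima at the two ends of the path at B3LYP-D3(BJ)/def2-SVP in the gas phase. The step closes with a -3.5 kcal/mol reaction energy in electronic energy between the separate, relaxed molecules of the two sides at ωB97M-V/def2-TZVP//B3LYP-D3(BJ)/def2-SVP in the gas phase. The blind forecast of -15.0 kcal/mol for the reaction energy in electronic energy between the separate, relaxed molecules of the two sides at ωB97M-V/def2-TZVP//B3LYP-D3(BJ)/def2-SVP in the gas phase proved 11.5 kcal/mol too low.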